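`[CH2:9]=[N+:6]=[N-:7].CC(C)/[CH:2]=[CH:1]/[N+](=O)[O-]`

How does the barrier of this ring closure change when I swap the group on C2, and what changes along with it?

The one position that varies is C2, one of the two alkene carbons, and five groups are tried there: isopropyl, tert-butyl, ethyl, methoxy and cyclopropyl. The other alkene carbon, C1, carries the nitro group in every member. The second partner never changes: it is the small molecule `[CH2:9]=[N+:6]=[N-:7]`, with the methylene carbon C9 at one end, N7 at the other and N6 in the middle.

Let us write out one member in full, the isopropyl one: `[CH2:9]=[N+:6]=[N-:7].CC(C)/[CH:2]=[CH:1]/[N+](=O)[O-]>>CC(C)[C@@H:2]1[CH2:9][N:6]=[N:7][C@H:1]1[N+](=O)[O-]`. Read the labels with care. Two bonds form, C9-C2 and N7-C1. In the same step, C9-N6 drops to a single bond, and C2-C1 drops to a single bond. The atoms C9, N6, N7, C1 and C2 make up a ring of five atoms at the transition state, and all five members share this ring. The formal charges on N6 and N7 are gone in the product, `CC(C)[C@@H]1CN=N[C@H]1[N+](=O)[O-]`, while those of the nitro group remain.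

Now look at what differs. The varied group sits directly on C2, the very carbon that receives C9, and it ends up on a ring atom of the product. Four of the five groups are tied to C2 through carbon. Their attachment carbon bears one further carbon in ethyl, two in isopropyl and three in tert-butyl. In cyclopropyl, the attachment carbon also bears two further carbons, but these are joined to each other, closing a ring of three: `O=[N+]([O-])/[CH:1]=[CH:2]/C1CC1`. The fifth group is tied to C2 through oxygen, and that oxygen carries a methyl group: `CO/C=C/[N+](=O)[O-]`. That gives us two groups of members as drawn, four linked through carbon and one linked through oxygen.

So we have two open questions. How high is the barrier for each group? And which other quantity moves from member to member with it?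

Let us take the heights. The level is ωB97M-V/def2-TZVP//B3LYP-D3(BJ)/def2-SVP in the gas phase and the energies are given in electronic energy, unless something else is named; a barrier is counted from the separated molecules. In the calculation, the barrier in electronic energy above the separated molecules at ωB97M-V/def2-TZVP//B3LYP-D3(BJ)/def2-SVP in the gas phase for the isopropyl member, 9.9 kcal/mol, is lower than that for the tert-butyl member, 11.0 kcal/mol. Putting the ethyl group beside the oxygen-linked group, the computed energies say that the barrier in electronic energy above the separated molecules at ωB97M-V/def2-TZVP//B3LYP-D3(BJ)/def2-SVP in the gas phase for the ethyl member, 10.3 kcal/mol, is lower than that for the methoxy member, 14.4 kcal/mol. The cyclopropyl group comes out with a barrier of 11.0 kcal/mol in electronic energy above the separated molecules at ωB97M-V/def2-TZVP//B3LYP-D3(BJ)/def2-SVP in the gas phase for the cyclopropyl member. Across all the members, the calculation spans a range of 4.5 kcal/mol between the lowest and the highest value of the barrier in electronic energy above the separated molecules at ωB97M-V/def2-TZVP//B3LYP-D3(BJ)/def2-SVP in the gas phase in the series.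

Next, we turn to the transition states themselves. The bond orders are of Wiberg's kind, in the IAO basis, at B3LYP-D3(BJ)/def2-SVP. The transition state is early in all five members. Which of the two new bonds has come further, and does the answer shift when the atom on C2 is oxygen? C9-C2 has covered 42% of the way to its product bond order at the transition state of the isopropyl member, while N7-C1 has covered 21% of the way to its product bond order. With oxygen on C2, C9-C2 has covered 48% of the way to its product bond order at the transition state of the methoxy member, while N7-C1 has covered 23% of the way to its product bond order. And what are the distances across that same bond? The optimised structures have C9-C2 at 2.11 Å at the transition state of the isopropyl member and C9-C2 at 2.03 Å at the transition state of the methoxy member.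

One quantity remains, the energy of the whole step, from the separate partners to the finished ring. In rising order of the reaction energy in electronic energy between the separate, relaxed molecules of the two sides at ωB97M-V/def2-TZVP//B3LYP-D3(BJ)/def2-SVP in the gas phase: the isopropyl member, -36.3 kcal/mol, and the tert-butyl member, -36.0 kcal/mol, and the ethyl member, -35.9 kcal/mol, about the same; the cyclopropyl member, -34.7 kcal/mol; the methoxy member, -31.5 kcal/mol.

Does the reaction energy go along with the barrier here?

Among the five members, in every pair that differs in both, the lower barrier in electronic energy above the separated molecules at ωB97M-V/def2-TZVP//B3LYP-D3(BJ)/def2-SVP in the gas phase goes with the lower reaction energy between the separate, relaxed molecules of the two sides; in one further pair the barrier differs though the reaction energy does not.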